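At the reactant end of the path every bond is still the one drawn in the starting azide, and the step under study is this: `COc1cccc(/[CH:3]=[CH:5]/[CH2:7][N:4]=[N+:1]=[N-:8])c1>>COc1cccc([C@H:3]([CH:5]=[CH2:7])[N:8]=[N+:1]=[N-:4])c1`. On the left, a benzene ring with a methoxy group carries C3, and C3 is double-bonded to C5. C5 is joined to the methylene carbon C7, and C7 holds the azide through N4, with N1 in the middle of the three nitrogens and N8 at the free end. On the right, C3 still carries the ring, but it now holds the azide as well, through N8, and N4 has become the free end. As drawn, from left to right, this step is a [3,3]-sigmatropic shift of an allylic azide (Winstein rearrangement).

The drawing leaves the benzene ring and the methoxy group as they are. The three nitrogens stay in a row with N1 positive in the middle, while the negative charge sits on N8 on the left and on N4 on the right. C3 is an alkene carbon on the left and a stereocentre on the right, drawn as one hand. C7 ends up as the methylene end of a vinyl group on C3. So two bonds are at stake: N8-C3 forms and N4-C7 breaks. In the carbon chain, C5-C3 drops to a single bond and C7-C5 rises to a double bond.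

From the drawing we turn to the calculation, and what follows is electronic energy at B3LYP-D3(BJ)/def2-SVP in the gas phase wherever nothing else is named, with each barrier counted from the minimum at the reactant end of the path. Likewise, bond orders are Wiberg bond orders in the IAO basis.

Take N8 and C3 on one side, and N4 and C7 on the other. 27% into the stretch of the path in which the bonds change, the electronic energy at B3LYP-D3(BJ)/def2-SVP in the gas phase stands at 20.6 kcal/mol above the minimum at the reactant end of the path; N8-C3 is 2.40 Å long (bond order 0.14), N4-C7 is 1.90 Å long (0.58).

Where does the transition state lie? The transition state comes at 51% of the stretch of the path in which the bonds change.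

How high is the climb to it? The climb comes to a barrier of 25.0 kcal/mol in electronic energy above the minimum at the reactant end of the path at B3LYP-D3(BJ)/def2-SVP in the gas phase. Next to it stands a barrier of 28.0 kcal/mol in electronic energy above the minimum at the reactant end of the path at ωB97M-V/def2-TZVP//B3LYP-D3(BJ)/def2-SVP in the gas phase.

How far have the two changing bonds come at the transition state? The two forming and breaking bonds have made 54% of their change in bond order at the transition state, on average: by that measure (under 40% early, over 60% late) it is central; where it lies on the way, in per cent of the stretch, is another measure.

Look again at N8 and C3, and at N4 and C7, on the descent. 74% into the stretch of the path in which the bonds change, the electronic energy at B3LYP-D3(BJ)/def2-SVP in the gas phase stands at 21.1 kcal/mol above the minimum at the reactant end of the path; N8-C3 is 1.83 Å long (bond order 0.61), N4-C7 is 2.54 Å long (0.10). The point at 74% of that stretch is not the path's end: its energy stands 16.8 kcal/mol above the minimum at the product end of the path. The step has a reaction energy in electronic energy between the minima at the two ends of the path at B3LYP-D3(BJ)/def2-SVP in the gas phase that comes to 4.3 kcal/mol.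

Do N8-C3 and N4-C7 change together or one after the other? Along the path N4-C7 changes before N8-C3.

And where on the stretch does each of the two reach the midpoint of its change? N4-C7 is half changed at 34% of the stretch of the path in which the bonds change, and N8-C3 is half changed at 63% of that stretch.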